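The first partner, `C[C:7]#[N+:1][CH2-:5]`, is a chain of three reacting atoms. The methylene end C5 carries the formal negative charge, the central nitrogen N1 carries the formal positive charge, and C7 is drawn with a triple bond to N1 and bears a methyl group. The second partner, `C[C:2]#[C:8]Br`, is an alkyne whose two carbon atoms differ in what they carry: a methyl group sits on C2 and a bromine atom sits on C8. The product, `C[C:7]1=[N:1][CH2:5][C:8](Br)=[C:2]1C`, is a five-membered ring that holds no formal charges. In it the methyl-bearing C7 is joined to the methyl-bearing C2, and the methylene C5 is joined to the brominated C8.

Two bonds form, C7-C2 and C5-C8, and none breaks. Inside the first partner, C7-N1 drops to a double bond; inside the alkyne, C2-C8 drops to a double bond, which stays in the ring with its methyl group and its bromine atom. The two ends of the first partner are unlike, and so are the two ends of the alkyne, so each new bond joins a different pair of groups.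

Several things remain open once the drawings have been read. Does the ring close in one stage or by way of an intermediate? Where on the path does the transition state lie, and how long are the two new bonds there? Has one of them come further than the other at that point? How high is the barrier?

For what follows, bond orders are Wiberg bond orders in the IAO basis and charges are IAO charges. On the shape of the profile, the path has a single stage. The search for the top of the path is then a search for one place only, and the transition state comes at 24% of the stretch of the path in which the bonds change.

Heights need a convention: energies are given in electronic energy at B3LYP-D3(BJ)/def2-SVP in the gas phase, unless something else is named, and a barrier is counted from the complex of the two partners. The things to look at in the molecule at the top are the two gaps between the partners, from C7 to C2 and from C5 to C8, each with its bond order. In the computed path, 24% into the stretch of the path in which the bonds change, the electronic energy at B3LYP-D3(BJ)/def2-SVP in the gas phase stands at 11.7 kcal/mol above the complex of the two partners; C7-C2 is 2.55 Å long (bond order 0.17), C5-C8 is 2.49 Å long (0.19). As for the two new bonds against each other, at the transition state, C5-C8 and C7-C2 are about equally far along. As for the place of this structure between the two ends of the path, judged by how far the bond changes have come, the transition state is early.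

The climb from the complex comes out as a barrier of 11.7 kcal/mol in electronic energy above the complex of the two partners at B3LYP-D3(BJ)/def2-SVP in the gas phase. On the same geometries, the second method yields a barrier of 13.0 kcal/mol in electronic energy above the complex of the two partners at ωB97M-V/def2-TZVP//B3LYP-D3(BJ)/def2-SVP in the gas phase.

Beyond the top, each new bond has its own midpoint. For the bond between the two methyl-bearing carbon atoms, C7-C2 is half changed at 55% of the stretch of the path in which the bonds change. For the bond from the methylene end to the brominated carbon atom, C5-C8 is half changed at 46% of that stretch.

What remains is the product end of the stretch. There the same two distances are read again, now as ring bonds, beside the energy of the closing ring. According to the calculation, 98% into the stretch of the path in which the bonds change, the electronic energy at B3LYP-D3(BJ)/def2-SVP in the gas phase stands at 68.0 kcal/mol below the complex of the two partners; C7-C2 is 1.70 Å long (bond order 0.94), C5-C8 is 1.52 Å long (1.00).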